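Bonds to track in `COC(=O)[C:4]1=[C:8]([Si](C)(C)C)[CH2:1][C:9](=[O:3])[CH2:6]1>>COC(=O)[C:4]([C:8]([Si](C)(C)C)=[CH2:1])=[CH2:6].[C-:9]#[O+:3]`: C1-C9 and C6-C9 break, and as drawn, none forms. The step drawn here, read from left to right, is a cheletropic loss of carbon monoxide from a cyclic ketone to a diene. The reactant is a five-membered cyclic ketone with one double bond in the ring. C9 is the carbonyl carbon, with O3 on it, and its two ring neighbours are the methylene carbons C1 and C6. C1 is bonded to C8, C6 is bonded to C4, and C8 and C4 share the ring double bond. C8 carries the trimethylsilyl group, and C4 carries the methyl ester group through the ester's carbonyl carbon. Each breaking bond joins C9 to a methylene carbon, and C9 departs with O3 as carbon monoxide. C9-O3 is drawn double in the ketone and triple in carbon monoxide, which has a formal minus charge on C9 and a formal plus charge on O3. In the open-chain product, C1-C8 rises to a double bond, C4-C6 rises to a double bond, and C8-C4 drops to a single bond. C1 and C6 are the diene's two methylene ends, and C8 and C4 are its inner carbons. Every barrier is taken from the reactant at its lowest located minimum; the structures are the gas-phase ones throughout, and a solvent model is laid on them in single-point calculations; the barriers told here are electronic energies, all at B3LYP-D3(BJ)/def2-SVP. In the gas phase this step's barrier is 54.4 kcal/mol; in a conductor-like polarizable continuum model of toluene it is 56.0 kcal/mol: a change of +1.6 kcal/mol. With 453 steps of this class counted, the median shift of the barrier is +1.1 kcal/mol; eight of ten lie between +0.6 kcal/mol and +1.4 kcal/mol; this step belongs to those counted and lies above that span. With a further step of the class in view, the class's rule gives that step's barrier in the conductor-like model of toluene as the one in the gas phase plus 1.1 kcal/mol; the margin that goes with the estimate is 0.5 kcal/mol, the span's greatest distance from the median; what the margin covers is the shift's spread among the counted steps, not a model's error. Worked through for this step, 54.4 kcal/mol plus 1.1 kcal/mol equals 55.5 kcal/mol, beside 56.0 kcal/mol computed in the conductor-like model of toluene, and that leaves 0.5 kcal/mol, inside the margin; without the 1.1 kcal/mol of the rule the gap is 1.6 kcal/mol; the margin goes by the span's longer side, so a step past the end that lies nearer the median may still be inside it.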